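Start with the bonds that form and break: `[Pd:4]<-1(<-[CH:3](C(=O)OC)=[CH2:5]1)(<-[C:2]1N(C=CN1C(C)C)C(C)C)([c:6]1cc(c2c(cc(C(=O)OCC)o2)c1)Cl)[Br:1]>>[Pd:4]<-12([Br:1])(<-[C:2]3N(C(C)C)C=CN3C(C)C)<-[c:6]3([CH2:5][C@H:3]2C(OC)=O)[cH]1c1c(c(c3)Cl)oc(C(=O)OCC)c1`. In the drawing C6-C5 forms while Pd4-C5 breaks and Pd4-C6 loosens. The step is an insertion of an alkene into a bond between palladium and an aryl carbon. What sits on the metal? In the starting complex Pd4 bears a diisopropyl imidazolylidene carbene and bromide. The same metal holds methyl acrylate through its alkene carbons C3 and C5, and C6 belongs to a benzofuran ring that bears chlorine and an ethyl ester. Structures and energies were taken from OrbMol v2, which is a neural network potential. At the start C6 stands across Pd4 from Br1, at the end C3 from C2; rearranged forms were not examined. At the start the alkene already lies near the plane of the other ligands, and the cost of turning it from an upright form is not counted. At the end the ring that moved is held side-on by Pd4, through C6 and a neighbouring carbon, drawn as two arrows.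

The forecaster saw the structures, the type of step, the method and a remark on the start, and no number. The forecaster reasoned that the aryl carbon C6 would move to C5, the unsubstituted, less hindered and electrophilic end of the alkene, while palladium slid onto C3, the carbon bearing the ester, which would stabilise the new metal-carbon bond. It judged that little reorganisation was needed, and that a weakly held alkene on a metal bearing the strongly donating carbene would ease the climb, as would the readiness of an electron-poor alkene to accept the aryl. Against that it set a neutral and fairly electron-rich metal, along with chloro and ester groups that slightly held back the aryl, while the crowding from the isopropyl groups favoured a move to a compact product. It then weighed the loss of a carbon-carbon pi bond and a metal-aryl bond against the gain of a carbon-carbon sigma bond and a metal-alkyl bond, with the side-on arene contact filling the vacant site only weakly, and it settled on a clearly downhill step. At the saddle point it pictured the new carbon-carbon bond as well advanced but still long, and the metal-aryl bond as only modestly stretched, with the aryl bridged between metal and C5.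

How far has the new bond come? C6-C5 passes from 2.75 Å at the start to 1.96 Å in the transition state and to 1.52 Å at the end. The guess of 2.05 Å for C6-C5 in the transition state ended up 0.09 Å too long. And the bond the aryl leaves? Pd4-C6 runs from 2.03 Å at the start to 2.11 Å in the transition state. The guess of 2.13 Å for Pd4-C6 at the transition state was 0.02 Å too long. Pd4-C5 moves from 2.30 Å through 2.32 Å at the transition state to 2.76 Å. At the saddle point C3-C5 stands at 1.43 Å; it is 1.36 Å at the start and 1.53 Å at the end. Pd4-C3 is 2.12 Å in the transition structure and 2.08 Å at the end. Pd4-C2 is 1.99 Å at the start, 2.04 Å in the transition structure and 2.10 Å at the end. At the start Pd4-Br1 is 2.52 Å, at the transition state 2.46 Å, at the end 2.43 Å. At the start the angle C6-Pd4-C3 is 110°, at the transition state 89°.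

OrbMol v2 was fitted to ωB97M-V/def2-TZVPD; a small network taught at that level on similar steps corrected its electronic energies. What does the step cost you? The zero is the first minimum, in gas-phase electronic energy, if nothing else is said. The step demands a climb of 13.8 kcal/mol in electronic energy to the saddle point. The barrier comes from a single starting conformer. The guess of 14.0 kcal/mol for the barrier in electronic energy came out 0.2 kcal/mol too high. Your final figure for the climb is 14.8 kcal/mol as the free energy of activation at 298 K and one atmosphere (low modes after Grimme). The thermal terms stem from the uncorrected potential. And what do you get in return? The second minimum sits 12.6 kcal/mol below the first in electronic energy. The guess of -15.0 kcal/mol for end minus start in electronic energy was 2.4 kcal/mol too low. In free energy at 298 K the end lies at -10.8 kcal/mol against the start. The product then faces a barrier of 26.4 kcal/mol in electronic energy for the way back.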